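In `CC[C:4](C)=[N+:9]=[N-:3]` the carbon C4 bears an ethyl group and a methyl group and is joined to N9, which is joined in turn to the terminal nitrogen N3. In `CC(=O)O[CH:7]=[CH2:2]` the carbon C7 bears the acetoxy group through its oxygen, while C2 is an unsubstituted methylene end.

The product `CC[C@@:4]1(C)[N:9]=[N:3][C@H:7](OC(C)=O)[CH2:2]1` holds a ring of five atoms. C4-C2 forms and N3-C7 forms, so the methylene end goes to the carbon with the two alkyl groups and the terminal nitrogen goes to the carbon with the acetoxy group. C2-C7 drops to a single bond, and C4-N9 drops to a single bond as well.

How high is the saddle point of this step, and how does the answer depend on what is meant by the barrier? A convention is needed: unless something else is named, an energy here is an electronic energy at ωB97M-V/def2-TZVP on geometries from B3LYP-D3(BJ)/def2-SVP in the gas phase, and a barrier is counted from the separated molecules.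

With that settled, the calculation gives a 13.1 kcal/mol barrier in electronic energy above the separated molecules at ωB97M-V/def2-TZVP//B3LYP-D3(BJ)/def2-SVP in the gas phase.

What does the zero-point energy do to it? The result is a 14.7 kcal/mol barrier in electronic energy with zero-point energy above the separated molecules at ωB97M-V/def2-TZVP//B3LYP-D3(BJ)/def2-SVP in the gas phase.

The enthalpy of activation is the difference in enthalpy between the transition state and the starting molecules, that is, the electronic energy with zero-point and thermal terms of both included. For this step the computed value is a 13.8 kcal/mol barrier in enthalpy above the separated molecules at ωB97M-V/def2-TZVP//B3LYP-D3(BJ)/def2-SVP in the gas phase. Seen as a shift, going from electronic energy to enthalpy at B3LYP-D3(BJ)/def2-SVP in the gas phase moves the barrier, counted from the separated molecules, by 0.7 kcal/mol, which counts as about the same.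

What does the free energy look like? Here the saddle point stands at a 28.4 kcal/mol barrier in free energy (harmonic, 1 atm) above the separated molecules at ωB97M-V/def2-TZVP//B3LYP-D3(BJ)/def2-SVP in the gas phase. Put as a shift, going from electronic energy to free energy (harmonic, 1 atm) at B3LYP-D3(BJ)/def2-SVP in the gas phase raises the barrier, counted from the separated molecules, by 15.3 kcal/mol.

Does the treatment of the low modes matter? With it changed, one obtains a 28.9 kcal/mol barrier in free energy (low modes after Grimme, 1 atm) above the separated molecules at ωB97M-V/def2-TZVP//B3LYP-D3(BJ)/def2-SVP in the gas phase.

What do other levels of theory give on the same geometries? Side by side, with the saddle point and the minima on both sides kept as optimised at B3LYP-D3(BJ)/def2-SVP, the barrier in electronic energy above the separated molecules in the gas phase comes to 9.0 kcal/mol at B3LYP-D3(BJ)/def2-SVP, 12.5 kcal/mol at B3LYP-D3(BJ)/def2-TZVP, 11.6 kcal/mol at M06-2X/6-311+G(d,p), 12.1 kcal/mol at ωB97X-D/def2-SVP and 13.1 kcal/mol at ωB97M-V/def2-TZVP. Against the level of the geometry itself, set against B3LYP-D3(BJ)/def2-SVP, B3LYP-D3(BJ)/def2-TZVP//B3LYP-D3(BJ)/def2-SVP raises the barrier, counted from the separated molecules, by 3.5 kcal/mol, both in electronic energy in the gas phase. Likewise, set against B3LYP-D3(BJ)/def2-SVP, M06-2X/6-311+G(d,p)//B3LYP-D3(BJ)/def2-SVP raises the barrier, counted from the separated molecules, by 2.7 kcal/mol, both in electronic energy in the gas phase. For the remaining functional, set against B3LYP-D3(BJ)/def2-SVP, ωB97X-D/def2-SVP//B3LYP-D3(BJ)/def2-SVP raises the barrier, counted from the separated molecules, by 3.1 kcal/mol, both in electronic energy in the gas phase.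

One question on the kind of energy is still open: what comes of the other standard state? With the harmonic treatment the calculation yields a 26.5 kcal/mol barrier in free energy (harmonic, 1 M) above the separated molecules at ωB97M-V/def2-TZVP//B3LYP-D3(BJ)/def2-SVP in the gas phase, and with the changed low modes it yields a 27.0 kcal/mol barrier in free energy (low modes after Grimme, 1 M) above the separated molecules at ωB97M-V/def2-TZVP//B3LYP-D3(BJ)/def2-SVP in the gas phase.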